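Which bonds have to be made and broken, label by label, in `Clc1ccccc1[N:2]=[N+:5]=[N-:3].C[C:4](C)=[CH2:6]>>C[C:4]1(C)[N:3]=[N:5][N:2](c2ccccc2Cl)[CH2:6]1`?

The step drawn here, read from left to right, is a 1,3-dipolar cycloaddition of an azide to an alkene.

The product side has N2-C6 and N3-C4 as new bonds, and these are the two bonds that form. N2-N5 drops to a single bond, and C6-C4 drops to a single bond. Both pairs of atoms stay joined.

What are the two molecules on the left? One is an aryl azide, a chain of three nitrogens running N2, N5, N3. N5 carries a formal positive charge and N3 a formal negative one. N2 stands on a benzene ring, and a chlorine sits on the ring carbon next to the one bearing N2. The other is a four-carbon alkene with its double bond between C4 and C6. C4 bears two methyl groups, and C6 is a methylene end with two hydrogens.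

What stands on the right? It is one neutral molecule with a ring of five atoms: C4, N3, N5, N2, C6. The double bond of this ring lies between N3 and N5. The aryl-bearing nitrogen is bonded to the methylene end, and the terminal nitrogen of the old chain is bonded to the carbon with the two methyl groups.

All energies are electronic energies in the gas phase; both levels are run on one set of geometries, from B3LYP-D3(BJ)/def2-SVP; by reaction energy is meant the difference between the separate, relaxed molecules of the two sides.

This step's reaction energy reads -28.6 kcal/mol at B3LYP-D3(BJ)/def2-SVP and -33.6 kcal/mol at ωB97M-V/def2-TZVP; the shift is -5.0 kcal/mol.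

In this class, with 636 steps counted, shifts run from -3.9 kcal/mol to -1.6 kcal/mol in eight cases of ten, with a median of -2.8 kcal/mol; this step, one of those counted, lies under that span.

With a further step of this class in hand, the reaction energy at ωB97M-V/def2-TZVP is estimated as the one at B3LYP-D3(BJ)/def2-SVP less 2.8 kcal/mol, give or take 1.2 kcal/mol, that span's farthest reach from its median; that margin is on the change of level alone.

Worked on this step, -28.6 kcal/mol less 2.8 kcal/mol makes -31.4 kcal/mol; the value computed at ωB97M-V/def2-TZVP is -33.6 kcal/mol, a gap of 2.2 kcal/mol, outside the margin.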